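On the left of `O=C[C@@H]1[C@@H](C(F)(F)F)[C@H:4]2[CH:3]=[N:9][C@@H:1]1[N:2]=[N:5]2>>O=C[C@@H]1[C@@H](C(F)(F)F)[CH:4]=[CH:3][N:9]=[CH:1]1.[N:5]#[N:2]`, the aldehyde group sits on the ring carbon next to C1, and the trifluoromethyl group sits on the ring carbon next to C4. Neither group stands on a reacting atom itself. C1 and C4 are the bridgeheads, joined by three bridges: N2 and N5, then C3 and N9, then the two substituted carbons. The bonds that break are C4-N5 and N2-C1. The two nitrogens leave as `N#N`, and what stays behind is the six-membered ring `O=C[C@H]1[CH:1]=[N:9][CH:3]=[CH:4][C@@H]1C(F)(F)F`. In that ring, C4-C3 and C1-N9 rise to double bonds, and N9-C3 drops to a single bond.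

The step drawn here, read from left to right, is a retro-Diels-Alder loss of dinitrogen from the bicyclic adduct of an azine and an alkene.

From the structures alone, one would expect the two carbon-nitrogen bonds to go in one concerted move. The forecaster reasoned that a leaving molecule as stable as dinitrogen should make the step an easy one. The forecaster thought that the double bond between C3 and N9 should ease the saddle point further by conjugating with radical character at C1 and C4. The forecaster judged that the aldehyde and trifluoromethyl groups would act only by induction through the skeleton. For the overall energy, the forecaster reasoned that trading two carbon-nitrogen single bonds for a nitrogen-nitrogen triple bond should pay for the step. It expected the new pair of conjugated double bonds to add to that gain.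

Now for the energies. Energies are given in electronic energy at ωB97M-V/def2-TZVP//B3LYP-D3(BJ)/def2-SVP in the gas phase and a barrier is counted from the reactant at its lowest located minimum, unless something else is named. For the loss of dinitrogen from this bicycle, the calculation arrives at a barrier that comes to 10.5 kcal/mol in electronic energy above the reactant at its lowest located minimum at ωB97M-V/def2-TZVP//B3LYP-D3(BJ)/def2-SVP in the gas phase. The blind forecast of 17.0 kcal/mol for the barrier in electronic energy above the reactant at its lowest located minimum at ωB97M-V/def2-TZVP//B3LYP-D3(BJ)/def2-SVP in the gas phase lies 6.5 kcal/mol over the calculated value.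

Next comes the method used for the energy, with the structures left as they are. On the geometries optimised at B3LYP-D3(BJ)/def2-SVP, the saddle point's and those of the minima on both sides, the barrier in electronic energy above the reactant at its lowest located minimum in the gas phase comes to 7.3 kcal/mol at B3LYP-D3(BJ)/def2-SVP, 7.0 kcal/mol at B3LYP/6-31G(d), 9.3 kcal/mol at M06-2X/6-311+G(d,p), 10.8 kcal/mol at PBE0-D3(BJ)/def2-SVP and 10.5 kcal/mol at ωB97M-V/def2-TZVP. Each of the other methods can also be held against the one that made the geometries. In electronic energy in the gas phase, the change from B3LYP-D3(BJ)/def2-SVP to B3LYP/6-31G(d)//B3LYP-D3(BJ)/def2-SVP moves the barrier, counted from the reactant at its lowest located minimum, by 0.3 kcal/mol: the two values count as about the same. In electronic energy in the gas phase, the change from B3LYP-D3(BJ)/def2-SVP to M06-2X/6-311+G(d,p)//B3LYP-D3(BJ)/def2-SVP raises the barrier, counted from the reactant at its lowest located minimum, by 2.0 kcal/mol. In electronic energy in the gas phase, the change from B3LYP-D3(BJ)/def2-SVP to PBE0-D3(BJ)/def2-SVP//B3LYP-D3(BJ)/def2-SVP raises the barrier, counted from the reactant at its lowest located minimum, by 3.5 kcal/mol.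

That leaves the question of where the step leads. The path ends at a reaction energy of -35.0 kcal/mol in electronic energy between the minima at the two ends of the path at ωB97M-V/def2-TZVP//B3LYP-D3(BJ)/def2-SVP in the gas phase. The same two minima show a reaction energy of -33.3 kcal/mol in electronic energy between the minima at the two ends of the path at B3LYP-D3(BJ)/def2-SVP in the gas phase. The products, once apart, give a reaction energy of -33.9 kcal/mol in electronic energy between the separate, relaxed molecules of the two sides at ωB97M-V/def2-TZVP//B3LYP-D3(BJ)/def2-SVP in the gas phase. The blind forecast of -48.0 kcal/mol for the reaction energy in electronic energy between the separate, relaxed molecules of the two sides at ωB97M-V/def2-TZVP//B3LYP-D3(BJ)/def2-SVP in the gas phase lies 14.1 kcal/mol under the calculated value.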